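Look at the drawing with me, and start with the groups on and next to the reacting atoms: `CC(=O)c1ccc([S@@:8](=O)[O:2][CH2:7][C:5]#[CH:9])cc1>>CC(=O)c1ccc([S@:8](=O)([CH:9]=[C:5]=[CH2:7])=[O:2])cc1`.

The step drawn here, read from left to right, is a [2,3] rearrangement of a propargyl sulfinate to an allenyl sulfone.

What do you see on the left? Sulfur S8 carries three neighbours: a benzene ring with an acetyl group para to the sulfur, an oxygen drawn double, and O2, drawn single. O2 is bonded to C7, a methylene carbon. C7 is joined to C5, and C5 is tied by a triple bond to C9, the terminal carbon with its one hydrogen. And on the right? S8 has four neighbours: the benzene ring, two oxygens drawn double, and C9. The three carbons form an allene chain with C5 in the middle, one hydrogen on C9 and two on C7. Which bonds must change? C9-S8 forms, a new bond from sulfur to the terminal carbon of the chain. C7-O2 breaks, and the methylene carbon has no oxygen on it in the product. C5-C7 rises to a double bond, and O2-S8 rises to a double bond. C9-C5, drawn triple on the left, is drawn double on the right. And the reacting atoms at the saddle point? There S8, O2, C7, C5 and C9 form a ring of five atoms.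

The barriers told here are electronic energies, all at B3LYP-D3(BJ)/def2-SVP; each barrier stands above the reactant at its lowest located minimum; a solvent model enters by single points alone, on the geometries optimised in the gas phase. This step's barrier is 32.5 kcal/mol in the gas phase and 30.7 kcal/mol in a conductor-like polarizable continuum model of acetonitrile, a shift of -1.8 kcal/mol with the change of medium. Among the steps counted for the class, 79 in all, the median of the shifts is -1.9 kcal/mol, and -3.1 kcal/mol to -1.3 kcal/mol is the span of eight in ten; this step belongs to those counted and lies within that span. Where a further step of this class comes in, the barrier in the gas phase less 1.9 kcal/mol serves as the estimate of the one in the conductor-like model of acetonitrile; the margin on that is 1.2 kcal/mol, the farthest that the span runs from its median; no error of a continuum model is in that margin, only the spread of the shift; more than half of the median shift is margin here (1.2 kcal/mol of 1.9 kcal/mol): the direction carries to a further step, the size much less so. Taking this step as the case, 32.5 kcal/mol less 1.9 kcal/mol is 30.6 kcal/mol, beside 30.7 kcal/mol computed in the conductor-like model of acetonitrile, so that 0.1 kcal/mol lies between the two, inside the margin; without the 1.9 kcal/mol of the rule the gap is 1.8 kcal/mol.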